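`[CH2:8]=[N+:2]=[N-:6].C1COC([C:9]#[CH:3])O1`

The ring in which the bonds change holds five atoms, C8, N2, N6, C9 and C3, and the reaction as drawn shows them: `[CH2:8]=[N+:2]=[N-:6].C1COC([C:9]#[CH:3])O1>>C1COC([C:9]2=[CH:3][CH2:8][N:2]=[N:6]2)O1`. Which atoms end up joined? On the right, C8-C3 is a new bond and N6-C9 is a new bond, and N2 stands between C8 and N6 in the ring that closes. C9 carries the ring with two oxygen atoms, and C3 carries a hydrogen. C8-N2 drops to a single bond. C3-C9 is drawn triple on the left and double on the right.

The step drawn here, read from left to right, is a 1,3-dipolar cycloaddition of a diazo compound to an alkyne.

So far this is a bookkeeping of bonds, and it says nothing about energy. What has to be known is how high the saddle point stands, and a careful reader asks at once what that height is meant to be. Which kind of energy is it? Counted from where? Computed with which method, and in which medium? The convention comes before any figure: unless something else is named, an energy here is an electronic energy at ωB97M-V/def2-TZVP on geometries from B3LYP-D3(BJ)/def2-SVP in the gas phase and a barrier is counted from the complex of the two partners. On that footing the calculation finds a barrier that comes to 18.1 kcal/mol above the complex of the two partners, in electronic energy at ωB97M-V/def2-TZVP//B3LYP-D3(BJ)/def2-SVP in the gas phase.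

Is that the whole climb? A bare electronic energy leaves out vibration, and the zero-point term is the first thing to ask about. Including it brings a barrier that comes to 18.7 kcal/mol above the complex of the two partners, in electronic energy with zero-point energy at ωB97M-V/def2-TZVP//B3LYP-D3(BJ)/def2-SVP in the gas phase. Enthalpy is the next kind to examine, and here the step has a barrier that comes to 17.5 kcal/mol above the complex of the two partners, in enthalpy at ωB97M-V/def2-TZVP//B3LYP-D3(BJ)/def2-SVP in the gas phase. The free energy of activation is the difference in Gibbs energy between the saddle point and its starting state, the quantity that enters a rate constant. For this step the harmonic treatment yields a barrier that comes to 21.6 kcal/mol above the complex of the two partners, in free energy (harmonic, 1 atm) at ωB97M-V/def2-TZVP//B3LYP-D3(BJ)/def2-SVP in the gas phase. The low modes can be handled in another way, and that treatment yields a barrier that comes to 20.5 kcal/mol above the complex of the two partners, in free energy (low modes after Grimme, 1 atm) at ωB97M-V/def2-TZVP//B3LYP-D3(BJ)/def2-SVP in the gas phase. What does the standard state do? The harmonic figure for the other standard state is a barrier that comes to 21.6 kcal/mol above the complex of the two partners, in free energy (harmonic, 1 M) at ωB97M-V/def2-TZVP//B3LYP-D3(BJ)/def2-SVP in the gas phase. Its counterpart with the treated low modes is a barrier that comes to 20.5 kcal/mol above the complex of the two partners, in free energy (low modes after Grimme, 1 M) at ωB97M-V/def2-TZVP//B3LYP-D3(BJ)/def2-SVP in the gas phase.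

All of that rests on one method. What happens if the structures stay and the method changes? One set of structures, the saddle point and the minima on both sides as optimised at B3LYP-D3(BJ)/def2-SVP, gives a barrier in electronic energy above the complex of the two partners in the gas phase of 16.8 kcal/mol at B3LYP-D3(BJ)/def2-SVP, 14.7 kcal/mol at B3LYP-D3(BJ)/6-31G(d), 17.9 kcal/mol at M06-2X/6-311+G(d,p), 17.0 kcal/mol at M06-2X/6-31G(d) and 18.1 kcal/mol at ωB97M-V/def2-TZVP. Each of these can be held against the level that produced the geometries. For the same functional with another basis set, in electronic energy in the gas phase, the change from B3LYP-D3(BJ)/def2-SVP to B3LYP-D3(BJ)/6-31G(d)//B3LYP-D3(BJ)/def2-SVP lowers the barrier, counted from the complex of the two partners, by 2.1 kcal/mol. For the other functional, in electronic energy in the gas phase, the change from B3LYP-D3(BJ)/def2-SVP to M06-2X/6-31G(d)//B3LYP-D3(BJ)/def2-SVP moves the barrier, counted from the complex of the two partners, by 0.2 kcal/mol: the two values count as about the same, and in electronic energy in the gas phase, the change from B3LYP-D3(BJ)/def2-SVP to M06-2X/6-311+G(d,p)//B3LYP-D3(BJ)/def2-SVP raises the barrier, counted from the complex of the two partners, by 1.1 kcal/mol.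

One question remains about the surroundings: what does a continuum around the molecules do to the climb? At B3LYP-D3(BJ)/def2-SVP, in electronic energy, a conductor-like polarizable continuum model of acetonitrile in place of the gas phase moves the barrier, counted from the complex of the two partners, by 0.8 kcal/mol: the two values count as about the same, and at B3LYP-D3(BJ)/def2-SVP, in electronic energy, the SMD (solvation model based on density) continuum model of acetonitrile in place of the gas phase lowers the barrier, counted from the complex of the two partners, by 1.2 kcal/mol. A second solvent comes next: at B3LYP-D3(BJ)/def2-SVP, in electronic energy, a conductor-like polarizable continuum model of toluene in place of the gas phase moves the barrier, counted from the complex of the two partners, by 0.3 kcal/mol: the two values count as about the same, and at B3LYP-D3(BJ)/def2-SVP, in electronic energy, the SMD (solvation model based on density) continuum model of toluene in place of the gas phase moves the barrier, counted from the complex of the two partners, by 0.9 kcal/mol: the two values count as about the same.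

Where does the step lead once the ring has closed? The step ends with a -56.4 kcal/mol reaction energy between the minima at the two ends of the path, in electronic energy at ωB97M-V/def2-TZVP//B3LYP-D3(BJ)/def2-SVP in the gas phase. The calculation also reports a -52.5 kcal/mol reaction energy between the minima at the two ends of the path, in electronic energy at B3LYP-D3(BJ)/def2-SVP in the gas phase.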